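`C[c:2]1c(=O)o[cH:3][cH:5][cH:6]1.CO[C:4]#[CH:8]`

Swap one group and leave all else alone: C4, a carbon of the triple bond, carries a methoxy group in `C#COC` and a trifluoromethyl group in `C#CC(F)(F)F`. The other molecule, `C[c:2]1[cH:6][cH:5][cH:3]oc1=O`, is common to both members: a six-membered ring that holds one oxygen, with a methyl group on C2 and C3 bonded to the ring oxygen.

Take the methoxy member with its reacting atoms labelled: `C[c:2]1c(=O)o[cH:3][cH:5][cH:6]1.CO[C:4]#[CH:8]>>CO[C:4]1=[CH:8][C@H:3]2OC(=O)[C@:2]1(C)[CH:6]=[CH:5]2`. Follow the labels and you can see what must happen. C2-C4 forms, and C3-C8 forms. C6-C5 rises to a double bond. C2-C6 drops to a single bond, C5-C3 drops to a single bond, and C4-C8 drops from a triple to a double bond. The trifluoromethyl member draws the same change and ends in `C[C@@]12C=C[C@@H](C=C1C(F)(F)F)OC2=O`, where the methoxy member ends in `COC1=C[C@@H]2C=C[C@@]1(C)C(=O)O2`.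

Where does the varied group sit, then? Directly on C4, an atom that gains a bond. That gives you a few questions to carry along. What does the swap do to the barrier? What happens to the bond at C4, and to the one at C8? How evenly do the two new bonds form? And where does the step end?

Energies come first, and the level is ωB97M-V/def2-TZVP//B3LYP-D3(BJ)/def2-SVP in the gas phase and the energies are given in electronic energy, unless something else is named; a barrier is counted from the separated molecules. In the calculation, from the trifluoromethyl member to the methoxy member the barrier in electronic energy above the separated molecules at ωB97M-V/def2-TZVP//B3LYP-D3(BJ)/def2-SVP in the gas phase goes up by 1.3 kcal/mol, from 20.9 kcal/mol to 22.2 kcal/mol.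

Now look at each transition state, and take C2-C4 now, the new bond at the carbon that carries the group. How long is it? C2-C4 at the transition state of the trifluoromethyl member, 2.40 Å, is shorter than that bond at the transition state of the methoxy member, 2.44 Å. Next, set C3-C8, the new bond at the other carbon of the triple bond, beside it within each member: C2-C4 at the transition state of the methoxy member, 2.44 Å, is longer than C3-C8, 2.11 Å, while C3-C8 at the transition state of the trifluoromethyl member, 2.14 Å, is shorter than C2-C4, 2.40 Å.

Lengths are one measure, and bond orders are another. By bond order is meant the Wiberg bond order in the IAO basis, at B3LYP-D3(BJ)/def2-SVP. How far have the two new bonds come by that measure? The mean share of their change in bond order that the two forming bonds have made at the transition state of the trifluoromethyl member, 32%, and that at the transition state of the methoxy member, 31%, are about the same. And where on the path do you stand? The transition state is early in both members.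

How evenly do the two bonds change, then? The synchronicity at the transition state of the trifluoromethyl member, 0.84, is larger than that at the transition state of the methoxy member, 0.76.

What about the end of the step? The reaction energy in electronic energy between the separate, relaxed molecules of the two sides at ωB97M-V/def2-TZVP//B3LYP-D3(BJ)/def2-SVP in the gas phase for the methoxy member, -48.9 kcal/mol, is lower than that for the trifluoromethyl member, -43.9 kcal/mol.

One more pair of barriers remains for you to set beside the first: the barrier in electronic energy above the separated molecules at B3LYP-D3(BJ)/def2-SVP in the gas phase for the trifluoromethyl member, 15.8 kcal/mol, is lower than that for the methoxy member, 17.6 kcal/mol.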